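The ring in which the bonds change counts six atoms at the saddle point, in the shape of a boat, and the reaction as drawn holds all of them: `CO[B:4](OC)[CH2:7][CH:6]=[CH2:9].FC[CH:1]=[O:5]>>CO[B:4](OC)[O:5][C@@H:1](CF)[CH2:9][CH:6]=[CH2:7]`

As drawn, from left to right, this step is an allylboration of an aldehyde.

Which atoms make up that ring? Going round it, there is the boron atom B4, then C7, C6 and C9 of the allyl chain, then the carbonyl carbon C1 and the carbonyl oxygen O5, which leads back to B4.

What are the two molecules? The first, `[CH2:9]=[CH:6][CH2:7][B:4](OC)OC`, is a boron compound with three groups on B4: two methoxy groups and an allyl chain, attached through its methylene carbon C7. C7 is joined to C6, and C6 is double-bonded to the methylene end C9. The second, `[O:5]=[CH:1]CF`, is fluoroacetaldehyde. Its carbonyl carbon C1 is double-bonded to O5 and carries one hydrogen and a fluoromethyl group.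

What stands at the reacting atoms? On B4 there are the two methoxy groups, whose oxygen atoms lie outside the reacting set. On C1 there is the fluoromethyl group, with its fluorine one carbon away from C1. C6 carries one hydrogen, C7 and C9 carry two each, and the allyl chain bears no other group.

Which bonds change? Two bonds form: C9-C1 forms between the methylene end of the chain and the carbonyl carbon, and B4-O5 forms between boron and the carbonyl oxygen. One bond breaks: C7-B4 is lost. C6-C7 rises to a double bond, C9-C6 drops to a single bond, and O5-C1 drops to a single bond.

Where does the allyl chain end up? It is attached through its other end. C7, the carbon that held boron, is the methylene end of the new double bond in the product, and C9 is the carbon bonded to C1.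

What does the product look like? It is `[CH2:7]=[CH:6][CH2:9][C@H:1](CF)[O:5][B:4](OC)OC`, an open chain like both partners. B4 keeps its two methoxy groups and gains O5 as its third oxygen, and O5 links boron to C1. C1 bears hydrogen, the fluoromethyl group, O5 and C9, four different groups, and it is drawn as a stereocentre with one configuration.

How far a bond has come means the share that it has made of its change in Wiberg bond order between the path's two ends; energies are electronic, at B3LYP-D3(BJ)/def2-SVP, in the gas phase, counted from the complex of the two partners. The barrier comes to 14.2 kcal/mol, the reaction energy to -39.4 kcal/mol. The saddle point has C9-C1 at 2.30 Å (bond order 0.28), B4-O5 at 1.60 Å (bond order 0.64) and C7-B4 at 1.75 Å (bond order 0.69).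

37%: so far, on the mean, the three forming and breaking bonds have come at the saddle point; over 67 steps of the class, computed alike, the median is 38%, and the middle eight tenths run from 29% to 45%: this step lies inside that span. These steps split at their median reaction energy, -36.4 kcal/mol: the more downhill half has its saddle points at a median of 34%, the other half at 43%: in this class the bonds have come less far at the saddle points of the more downhill steps; this step is of the more downhill half. Beside two other classes computed alike, from the most downhill on, each with its median reaction energy and the median of how far the bonds have come at its saddle points: this step's class, 67 steps: -36.4 kcal/mol, 38%; a cycloreversion of a primary ozonide to a carbonyl oxide and a carbonyl compound, 32 steps: -10.1 kcal/mol, 54%; an azide-tetrazole ring closure, 382 steps: +0.9 kcal/mol, 36%. Within 9 points of the median of this step's class: there lie eight of ten or more of its steps, and so much a next step of the class has to allow for; less far the more downhill that next step is. At the more reliable ωB97M-V/def2-TZVP the median reaction energy for the azide-tetrazole ring closure would be about -5 kcal/mol in place of +0.9 kcal/mol, so over half of the steps counted for it are downhill, not uphill.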